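Bonds to make and break, reading off `CC(C)(C)[C@@H:3]1[O:2][C:8](=O)[C:9]1(C)C>>CC(C)(C)[CH:3]=[C:9](C)C.O=[C:8]=[O:2]`: C9-C8 and C3-O2 break, C9-C3 rises to a double bond, and O2-C8 rises to a double bond. As drawn, from left to right, this step is a loss of carbon dioxide from a beta-lactone ([2+2] cycloreversion to an alkene). The reactant, `CC(C)(C)[C@@H:3]1[O:2][C:8](=O)[C:9]1(C)C`, is one neutral molecule built on a four-membered ring, and the ring runs C3, O2, C8, C9 and back to C3. Note for later: all four bonds of that ring are on the list above, two of them breaking and two of them gaining order. O2 is the ring oxygen, bonded to C3 and C8. C8 is the carbonyl carbon, with a second oxygen outside the ring, unlabelled, attached by a double bond that is a double bond on both sides of the arrow. C9 is quaternary: two methyl groups, plus its ring bonds to C8 and C3. C3 is the one stereocentre of the drawn molecule and carries a hydrogen and a tert-butyl group. These groups on C3 and C9 stay where they are: no hydrogen moves and no methyl group shifts. Two neutral molecules come out, and the nine carbons of the reactant split eight and one. The new double bond C9-C3 makes the alkene `CC(C)=CC(C)(C)C`, which has no stereocentre, and C8 ends up as the central carbon of carbon dioxide, `O=[C:8]=[O:2]`, double-bonded to O2 and to the old carbonyl oxygen. Barriers from the reactant at its lowest located minimum, in electronic energy, in the gas phase, on geometries optimised at B3LYP-D3(BJ)/def2-SVP. From B3LYP-D3(BJ)/def2-SVP to ωB97M-V/def2-TZVP this step's barrier goes from 36.1 kcal/mol to 40.8 kcal/mol: by +4.7 kcal/mol. The 166 steps of its class computed alike show +6.4 kcal/mol in the median for that change, eight of ten between +4.3 kcal/mol and +8.0 kcal/mol: this step lies inside that span. The barrier at B3LYP-D3(BJ)/def2-SVP with the class's median added came within 2.1 kcal/mol of the barrier at ωB97M-V/def2-TZVP in eight of ten or more of these steps: allow for as much on a next step of the class. For this step too the sum came within the allowance: 42.5 kcal/mol, 1.7 kcal/mol from its barrier at ωB97M-V/def2-TZVP.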